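`n1(nc(C)c([c:7]1[NH:4][C:6]([CH:1](Cl)[Cl:5])=[O:2])C(c1c(F)cccc1)=[O:3])C`

The bond C6-N4 is the part that moves. It joins the carbonyl carbon to the amide nitrogen. Here is the molecule: `n1(nc(C)c([c:7]1[NH:4][C:6]([CH:1](Cl)[Cl:5])=[O:2])C(c1c(F)cccc1)=[O:3])C`. I read the drawing outward. C6 carries O2 and C1, the carbon of the dichloromethyl group. N4 carries H4 and C7, a carbon of the pyrazole ring. The ring carbon on one side of C7 holds a ketone with O3, and that ketone leads to a fluorophenyl ring. On the other side of C7, a ring nitrogen bears a methyl group. What happens here is a rotation around the bond from carbon to nitrogen of an N-aryl amide. I want a source for every number. The source of the coordinates and energies is a neural network potential named OrbMol v2.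

The forecaster had the structures, the kind of step and a remark on the starting form, and no number, and it took the start for the usual secondary amide, with C7 on the side of O2 and H4 leaning toward O3 in a hydrogen-bonded ring. It reasoned that the rotation broke the conjugation from nitrogen into the carbonyl, and that the electron-poor dichloromethyl group made C6 more demanding of the nitrogen lone pair, which raised the barrier a little. Against that it weighed the sharing of the lone pair with the pyrazole ring and its ketone, along with the crowding that already strained the start, and it judged that both effects lowered the barrier. It also thought the hydrogen bond to O3 could largely survive at the saddle, with little lost there. For the end form it pictured the bulky ring beside the dichloromethyl group and H4 beside O2, a clash that twisted the ring, weakened the hydrogen bond and placed the end above the start. At the saddle it saw C6-N4 losing its partial double-bond character and stretching, with the nitrogen turning pyramidal.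

Now the calculation. I begin with the atoms on the nitrogen. C7 and H4 trade places: C7 is on the side of O2 in the form it leaves, H4 in the form it reaches. I track the angles next. At the saddle point the dihedral angle O2-C6-N4-H4 comes to 64°; it is about -160° in the form it leaves and about -10° in the form it reaches. The torsion angle O2-C6-N4-C7 moves from about -10° through -72° in the transition state to about -170°. At the transition state both groups on N4 lean toward O2, one on each face of the carbonyl plane. Then I turn to the moving bond. C6-N4 runs from 1.37 Å in the form it leaves to 1.45 Å in the transition state and to 1.38 Å in the form it reaches. The guess for the axis at the saddle point, 1.44 Å, proved 0.01 Å too short. The nitrogen comes next. The sum of the three bond angles at N4 moves from 353° through about 345° at the saddle point to 357°. I check the ketone oxygen. In the form it leaves the distance H4···O3 is 2.0 Å, at the transition state 3.9 Å, in the form it reaches 3.3 Å. The guess that the hydrogen bond could largely survive at the saddle did not hold. Other parts join in. A turn about C7-N4 comes with the motion. A turn about C6-C1 comes with the motion. In the form it leaves the dihedral angle N4-C6-C1-Cl5 is about 55°, at the saddle point -32°, in the form it reaches about 65°. C6-C1 runs from 1.54 Å in the form it leaves to 1.53 Å at the saddle and to 1.54 Å in the form it reaches.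

On to the energies. The scale is gas-phase electronic energy, from the starting minimum. The climb costs a barrier of 15.3 kcal/mol. One initial conformer lies behind the barrier. I note the end point. The second minimum sits 3.0 kcal/mol above the first. That leaves a barrier of 12.3 kcal/mol for the way back. I set these beside the forecast. On the barrier the forecaster said 17.0 kcal/mol, which is 1.7 kcal/mol too high. The guess for the end minus the start, 5.0 kcal/mol, came out 2.0 kcal/mol too high. I note the reference behind the numbers. OrbMol v2 was trained to match ωB97M-V in def2-TZVPD. One last note concerns the path. Just one of the two ways over the top was followed.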